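`COC(=O)[CH:1]=[N+:2]=[N-:3].CCS[CH:8]=[CH2:6]`

How do these two molecules become one ring, and what happens to the bonds on the way?

Two bonds have to be made, C1-C8 and N3-C6, in the reaction `COC(=O)[CH:1]=[N+:2]=[N-:3].CCS[CH:8]=[CH2:6]>>CCS[C@@H:8]1[C@@H:1](C(=O)OC)[N:2]=[N:3][CH2:6]1`. No bond is drawn as breaking, yet two double bonds change. C1-N2 drops to a single bond, and C8-C6 drops to a single bond.

Read the left side slowly. In `COC(=O)[CH:1]=[N+:2]=[N-:3]`, C1 carries one hydrogen and the methyl ester group, and a chain of three atoms runs C1, N2, N3, with a formal plus charge on N2 and a formal minus charge on N3. In `CCS[CH:8]=[CH2:6]`, C8 is bonded to a sulfur atom that carries an ethyl group, and C6 is a methylene end. Now the right side, `CCS[C@@H:8]1[C@@H:1](C(=O)OC)[N:2]=[N:3][CH2:6]1`: C1 still carries the ester group, C8 still carries the sulfur, and the charges are gone. C1, N2, N3, C6 and C8 make a ring of five atoms, in that order around it.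

The step drawn here, read from left to right, is a 1,3-dipolar cycloaddition of a diazo compound to an alkene.

Now we can follow the atoms along the path, and for that we need two conventions. Throughout, energies are given in electronic energy at B3LYP-D3(BJ)/def2-SVP in the gas phase and a barrier is counted from the complex of the two partners, unless something else is named. For the changing bonds, bond orders are Wiberg bond orders in the IAO basis.

Look at C1-C8 and N3-C6 on the climb: the point at 27% of the stretch of the path in which the bonds change has an electronic energy at B3LYP-D3(BJ)/def2-SVP in the gas phase of 19.8 kcal/mol above the complex of the two partners, with 2.42 Å for C1-C8 (bond order 0.18), 2.28 Å for N3-C6 (0.21).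

Where does the transition state lie? The transition state lies at 43% of the stretch of the path in which the bonds change. The climb to it comes to a 22.6 kcal/mol barrier in electronic energy above the complex of the two partners at B3LYP-D3(BJ)/def2-SVP in the gas phase. Beside that stands a 24.9 kcal/mol barrier in electronic energy above the complex of the two partners at ωB97M-V/def2-TZVP//B3LYP-D3(BJ)/def2-SVP in the gas phase.

How far have C1-C8 and N3-C6 come at that point? Early or late is judged here by the bond orders: on average the two forming bonds have come 37% of their way at the transition state (early under 40%, late over 60%), which makes it early; the place on the way, in per cent of the stretch, is a second measure. At the transition state the reacting atoms form a ring of five atoms, and the carbonyl group on C1 is s-trans: its oxygen lies on the side of its bond to C1 away from the double bond C1-N2.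

Look again at C1-C8 and N3-C6 beyond the saddle point: the point at 50% of the stretch of the path in which the bonds change has an electronic energy at B3LYP-D3(BJ)/def2-SVP in the gas phase of 22.0 kcal/mol above the complex of the two partners, with 2.18 Å for C1-C8 (bond order 0.44), 2.06 Å for N3-C6 (0.49).

The path goes on beyond the point at 50% of that stretch: the energy there is still 39.5 kcal/mol above the minimum at the product end of the path. The step has a -17.5 kcal/mol reaction energy in electronic energy between the minima at the two ends of the path at B3LYP-D3(BJ)/def2-SVP in the gas phase.

The path runs in one stage.

Do C1-C8 and N3-C6 change together or one after the other? Along the path N3-C6 and C1-C8 change together.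

And where does each reach the midpoint of its change? C1-C8 reaches half of its change at 53% of the stretch of the path in which the bonds change, and N3-C6 reaches half of its change at 51% of that stretch. On the same geometries the more reliable ωB97M-V/def2-TZVP gives this step a reaction energy of -26.0 kcal/mol.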